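The groups on and next to the reacting atoms can be read from the drawing of the step: `C[Se@:9](=[O:6])[CH2:7][CH2:8]c1ccccn1>>C[Se:9][OH:6].c1ccc([CH:8]=[CH2:7])nc1`. As drawn, from left to right, this step is a selenoxide syn elimination. The reactant `C[Se@:9](=[O:6])[CH2:7][CH2:8]c1ccccn1` is a two-carbon chain with selenium at one end and a pyridine ring at the other, and neither it nor the two products carry a formal charge as drawn. Se9 bears a methyl group, the doubly bonded O6 and the methylene carbon C7, and its configuration is specified in the drawing. C7 bears two hydrogens and is bonded to C8, a second methylene carbon. C8 bears H8, one further hydrogen and the ring. The ring is a six-membered pyridine, joined to C8 through the ring carbon next to nitrogen, so the ring nitrogen stands two bonds from C8. The methyl group on Se9 and the atoms of the ring appear in no bond change.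

One molecule gives two. H8 changes partner: the H8-C8 bond breaks and the H8-O6 bond forms. In the same step the C7-Se9 bond breaks, and this separates the selenium fragment from the carbon chain. Se9-O6 drops to a single bond, and C8-C7 rises to a double bond. At the saddle point the five atoms H8, O6, Se9, C7 and C8 form a ring, with H8 between O6 and C8. The selenium product `C[Se:9][OH:6]` has the new H8-O6 bond: Se9 now bears the methyl group and O6 through single bonds, and O6 bears the former H8. The organic product `[CH2:7]=[CH:8]c1ccccn1` has the new double bond: C8 now bears the ring and one hydrogen, and C7 is a methylene end.

Counted from the reactant at its lowest located minimum; in this class one molecule passes through the saddle point; all at B3LYP-D3(BJ)/def2-SVP, geometries and harmonic frequencies too, as an ideal gas at 298.15 K and 1 atm. A Gibbs free energy of activation adds to the electronic barrier the changes in zero-point energy, thermal enthalpy and, times minus the temperature, entropy. 15.5 kcal/mol in electronic energy, 12.2 kcal/mol in free energy: a correction of -3.3 kcal/mol. Over 69 counted reactions of the class: a median of -3.6 kcal/mol, -4.3 kcal/mol to -3.0 kcal/mol for four in five; here it lies inside that range. For a further reaction of the class: its electronic barrier less 3.6 kcal/mol, margin 0.7 kcal/mol: enough in at least four of five counted reactions. What the median correction gives here, 11.9 kcal/mol, misses the computed 12.2 kcal/mol by 0.3 kcal/mol: inside the margin.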